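In `C[CH2:7][O:2]/[CH:4]=[N:5]/N>>C[CH2:7][N:5](N)[CH:4]=[O:2]` the bond C7-N5 has to be made and the bond C7-O2 has to be broken. A class here gathers steps in which the same bonds change; in this step a carbon-nitrogen bond forms, a carbon-oxygen bond breaks, a carbon-oxygen single bond becomes a double bond and a carbon-nitrogen double bond becomes a single bond; its fellow members are steps that start from one molecule, from two public data sets, recomputed here. The class takes in which changing bonds share an atom and leaves out all else in a structure; in size the members go up to 9 non-hydrogen atoms. The reactant is an open chain of six non-hydrogen atoms: an ethyl group on O2, O2 on C4, and C4 joined by a double bond to N5, which carries an amino group. C7 is the methylene carbon of that ethyl group and bears two hydrogens and a methyl group besides O2. C4 bears one hydrogen besides its bonds to O2 and N5. The drawing places the amino group and O2 on opposite sides of the C4=N5 double bond. Neither molecule carries a formal charge. The ethyl group is carried by C7 from O2 to N5, two atoms that are both bonded to C4. C4-O2 rises to a double bond in the same step, and C4-N5 drops to a single bond. At the saddle point the reacting atoms C7, O2, C4 and N5 form a ring of four atoms. The product is the formamide `C[CH2:7][N:5](N)[CH:4]=[O:2]`: N5 now bears the ethyl group, the amino group and the formyl carbon C4, and C4 bears O2 as its carbonyl oxygen. Both barriers count from the minimum at the reactant end of the path, at B3LYP-D3(BJ)/def2-SVP, with geometries and harmonic frequencies of that level, as an ideal gas at 298.15 K and 1 atm; in this class one molecule passes through the saddle point. The Gibbs free energy of activation is the electronic barrier plus the changes in zero-point energy and thermal enthalpy, plus the entropy term, which is minus the temperature times the change in entropy. -3.0 kcal/mol: that is the correction of this step, whose barrier is 55.0 kcal/mol in electronic energy and 52.0 kcal/mol in free energy. A lone molecule gives up neither its translation nor much of its rotation on the way up, so the entropy term stays small: -0.5 kcal/mol. In the 46 steps counted for this class the median correction is -1.9 kcal/mol, four in five from -3.6 kcal/mol to -0.4 kcal/mol; this step's correction lies inside that range. To estimate a further step of this class, take 1.9 kcal/mol off its electronic barrier and expect to be within 1.7 kcal/mol, as for at least four in five counted steps. Tried on this step: 55.0 kcal/mol with 1.9 kcal/mol taken off comes to 53.1 kcal/mol; the calculation gives 52.0 kcal/mol: 1.1 kcal/mol off, inside the margin.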